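`COC(OC)[C:9]1=[CH:4][CH:2]=[CH:5][CH2:10][S:6](=O)(=O)[CH2:7]1`

C10-S6 and C7-S6 are the two bonds that have to break in `COC(OC)[C:9]1=[CH:4][CH:2]=[CH:5][CH2:10][S:6](=O)(=O)[CH2:7]1>>COC(OC)[C:9](/[CH:4]=[CH:2]\[CH:5]=[CH2:10])=[CH2:7].O=[S:6]=O`. As drawn, from left to right, this step is a cheletropic loss of sulfur dioxide from a 2,7-dihydrothiepine 1,1-dioxide to a hexa-1,3,5-triene whose middle double bond is cis along the chain. The reactant is a seven-membered ring of one sulfur and six carbons. S6 carries two doubly bonded oxygens and is joined to two methylene carbons, C10 and C7. From C10 the ring runs through C5, C2, C4 and C9 back to C7, with double bonds drawn at C5-C2 and C4-C9. C9 bears the dimethoxymethyl group, and C4, C2 and C5 bear one hydrogen each. Both carbon-sulfur bonds are lost in the same step, and S6 leaves with its two oxygens as sulfur dioxide. C5-C2 and C4-C9 drop to single bonds. C10-C5, C2-C4 and C9-C7 rise to double bonds. The new organic product is an open chain of six carbons, with C10 and C7 as its two methylene ends. One level throughout, B3LYP-D3(BJ)/def2-SVP, gas phase, geometries and harmonic frequencies included; in this class one molecule passes through the saddle point; each barrier is taken from the reactant at its lowest located minimum. Vibrations keep half a quantum each even at absolute zero: the zero-point energy; its change on the way to the saddle point goes into the barrier. This step's barrier goes from 19.8 kcal/mol in electronic energy to 17.2 kcal/mol with zero-point energy: by -2.6 kcal/mol. Counted over 109 of the class's steps, the correction has a median of -2.7 kcal/mol; the middle four fifths reach from -3.0 kcal/mol to -2.5 kcal/mol; the step told here lies inside that range. A margin of 0.3 kcal/mol around the electronic barrier less 2.7 kcal/mol took in at least four in five of these steps: keep it for a further step. For this step the median correction gives 17.1 kcal/mol, the computed barrier 17.2 kcal/mol: a gap of 0.1 kcal/mol, inside the margin. With the geometries unchanged, a better level, ωB97M-V/def2-TZVP, gives this step an electronic barrier of 36.2 kcal/mol.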